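Student: When somebody quotes the barrier of this cycloaddition, which number do they mean?

Tutor: Look at the structures before any number. The dipole `Br[C:1]#[N+:9][O-:8]` is a chain of three reacting atoms: C1 bears a bromine, N9 has the formal positive charge and O8 the negative one. The alkene `O=C(C1CC1)[CH:4]=[CH2:7]` has an unsubstituted methylene end, C7, and a carbon C4 that bears a ketone group, whose other side carries a cyclopropyl ring. In the product `O=C(C1CC1)[C@@H:4]1[O:8][N:9]=[C:1](Br)[CH2:7]1` C1-C7 forms and O8-C4 forms, so a ring closes. The bond C1-N9 drops to a double bond and C7-C4 drops to a single bond. At the saddle point the reacting atoms form a ring of five atoms, and the ketone's carbonyl group is s-cis to the reacting double bond C7-C4.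

What would one expect from the structures alone? The forecaster reasoned that the bromine gives the dipole an accepting orbital of low energy and that the ketone activates the alkene. It reasoned that the s-cis shape should keep the carbonyl group conjugated with C4 and so stabilise the saddle point somewhat. The forecaster thought the cyclopropyl ring to be a spectator. For the reaction energy, the forecaster argued that two pi bonds are exchanged for two sigma bonds and a ring, and that the step should therefore release much energy. It expected the bromine to change that release only slightly.

Now we need a convention: what follows is electronic energy at ωB97M-V/def2-TZVP on geometries from B3LYP-D3(BJ)/def2-SVP in the gas phase wherever nothing else is named, with each barrier counted from the separated molecules. For this saddle point the calculation gives a barrier of 6.5 kcal/mol in electronic energy above the separated molecules at ωB97M-V/def2-TZVP//B3LYP-D3(BJ)/def2-SVP in the gas phase. On the height of the climb, the blind forecast of 9.5 kcal/mol for the barrier in electronic energy above the separated molecules at ωB97M-V/def2-TZVP//B3LYP-D3(BJ)/def2-SVP in the gas phase lies 3.0 kcal/mol over the calculated value. The blind forecast of -44.0 kcal/mol for the reaction energy in electronic energy between the separate, relaxed molecules of the two sides at ωB97M-V/def2-TZVP//B3LYP-D3(BJ)/def2-SVP in the gas phase lies 13.9 kcal/mol over the calculated value.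

That bare value is one of several correct ones for the same saddle point. With the vibrations in their ground state, going from electronic energy to electronic energy with zero-point energy at B3LYP-D3(BJ)/def2-SVP in the gas phase moves the barrier, counted from the separated molecules, by 0.7 kcal/mol, which counts as about the same. The enthalpy of activation is the difference in enthalpy between the saddle point and the starting molecules, which is the electronic energy with zero-point and thermal terms added. Here going from electronic energy to enthalpy at B3LYP-D3(BJ)/def2-SVP in the gas phase moves the barrier, counted from the separated molecules, by 0.0 kcal/mol, which counts as about the same. The next kind of energy is another matter: going from electronic energy to free energy (harmonic, 1 atm) at B3LYP-D3(BJ)/def2-SVP in the gas phase raises the barrier, counted from the separated molecules, by 12.5 kcal/mol. The resulting value is a barrier of 19.0 kcal/mol in free energy (harmonic, 1 atm) above the separated molecules at ωB97M-V/def2-TZVP//B3LYP-D3(BJ)/def2-SVP in the gas phase. If the low modes are treated after Grimme, one finds a barrier of 19.3 kcal/mol in free energy (low modes after Grimme, 1 atm) above the separated molecules at ωB97M-V/def2-TZVP//B3LYP-D3(BJ)/def2-SVP in the gas phase. Last comes the standard state, and with it the calculation yields a barrier of 17.1 kcal/mol in free energy (harmonic, 1 M) above the separated molecules at ωB97M-V/def2-TZVP//B3LYP-D3(BJ)/def2-SVP in the gas phase.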